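`[H]/[N:6]=[CH:5]/[O:11][CH:13]1[CH2:15][CH2:14]1>>[NH:6]([CH:5]=[O:11])[CH2:15][CH:13]=[CH2:14]` is the first reaction and `N[CH:8]1[NH:4][NH:9][CH2:7][CH2:2]1>>[H]/[N:4]=[NH+:9]/[CH2-:7].N[CH:8]=[CH2:2]` is the second reaction. Do the two barriers keep their order and their distance from each other on the way from electronic energy to free energy?

I begin with the first reaction's starting material, `[H]/[N:6]=[CH:5]/[O:11][CH:13]1[CH2:15][CH2:14]1`. It is a cyclopropyl formimidate. There is a carbon-nitrogen double bond between N6 and C5, a hydrogen on each of these two atoms, and an oxygen, O11, that links C5 to the ring carbon C13. The ring is a cyclopropane made of C13, C14 and C15, with C14 and C15 both methylene groups. The product, `[NH:6]([CH:5]=[O:11])[CH2:15][CH:13]=[CH2:14]`, is a formamide that carries an allyl group on nitrogen. Going from one drawing to the other, N6-C15 forms; it is the one new bond. O11-C13 breaks, and the ring's tie to oxygen is gone. C15-C14 breaks, and the cyclopropane is opened. C13-C14 rises to a double bond, the alkene end of the allyl group. C5-O11 rises to a double bond, the carbonyl group of the amide. N6-C5 drops to a single bond. N6 keeps its hydrogen and C5 keeps its own. At the transition state the reacting atoms form a ring of six atoms. New at the end are a carbonyl group, a terminal alkene and the link from nitrogen to C15. Gone are the three-membered ring and the imine-type double bond.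

`N[CH:8]1[NH:4][NH:9][CH2:7][CH2:2]1`, the second reaction's starting material, is a saturated five-membered ring, a pyrazolidine. Going round it, the atoms are C8, N4, N9, C7 and C2, and then C8 again. N4 and N9 are neighbours and each bears a hydrogen. C7 and C2 are methylene groups. C8 carries a primary amino group outside the ring; its nitrogen has no label and takes no part in the bond changes. C7-C2 breaks and C8-N4 breaks, and the ring comes apart into two fragments. No bond forms. C8-C2 rises to a double bond and gives `N[CH:8]=[CH2:2]`, an enamine with the amino group still on C8. N4-N9 rises to a double bond in the three-atom fragment `[H]/[N:4]=[NH+:9]/[CH2-:7]`, which is drawn with a positive formal charge on N9 and a negative one on the methylene carbon C7. At the transition state the reacting atoms form a ring of five atoms.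

Now the two side by side, read off the drawings alone. Each reaction starts from one neutral molecule with one ring, and each opens that ring and breaks two bonds in all. Each ends with a new carbon-carbon double bond. There are several differences. The first reaction has a three-membered all-carbon ring, the second reaction a five-membered ring with two nitrogens in it. The first reaction makes a new bond next to the two that break, the second reaction makes none. The first reaction has an oxygen and ends in an amide with no formal charges; the second reaction has no oxygen and ends with a fragment drawn with separated charges. On the count of molecules and on hydrogen, the second reaction turns one molecule into two, the first reaction one into one; in neither is a hydrogen among the atoms whose bonds form or break.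

Now the energies, and how they are counted. All barriers here stand at ωB97M-V/def2-TZVP on geometries from B3LYP-D3(BJ)/def2-SVP in the gas phase; each barrier is counted from the minimum at the reactant end of the path. Zero-point and thermal terms come from the frequencies at B3LYP-D3(BJ)/def2-SVP, at 298.15 K. The barrier of the first reaction, kind by kind, in kcal/mol: 58.7 (electronic energy), 56.4 (with zero-point energy), 56.4 (enthalpy), 56.9 (free energy, harmonic, 1 atm), 56.6 (free energy, low modes after Grimme, 1 M). The barrier of the second reaction, kind by kind, in kcal/mol: 60.3 (electronic energy), 56.2 (with zero-point energy), 56.8 (enthalpy), 55.5 (free energy, harmonic, 1 atm), 55.5 (free energy, low modes after Grimme, 1 M).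

What does zero-point energy do to each of the two? In the calculation, adding zero-point energy moves the second reaction's barrier by -4.1 kcal/mol and the first reaction's by -2.3 kcal/mol: the second reaction's step is the lower by 1.8 kcal/mol. What happens between enthalpy and free energy? Here from enthalpy to free energy (harmonic, 1 atm) the first reaction's barrier shifts by +0.5 kcal/mol and the second reaction's by -1.3 kcal/mol; 1.8 kcal/mol lies between the two steps, and the higher one is the first reaction's.

Is either zero-point step unusual among computed reactions of its own kind? For the ring-opening rearrangement, -2.3 kcal/mol is the first reaction's zero-point step; the 5,363 computed reactions in which one molecule stays one have a median of -2.2 kcal/mol, with the first tenth at -3.9 kcal/mol and the last at -0.9 kcal/mol: it lies between the two tenths. For the ring cleavage, the second reaction's zero-point step, -4.1 kcal/mol, lies between the first and the last tenth of the 1,588 computed reactions in which one molecule ends as more: median -4.2 kcal/mol, first and last tenth -6.1 kcal/mol and -2.3 kcal/mol.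

One bookkeeping point remains, the standard state. From 1 atm to 1 M neither free-energy barrier moves: in each reaction one species becomes one saddle point.

That brings back the opening question. Computed end to end, the second reaction's barrier is the higher by 1.6 kcal/mol in electronic energy and the lower by 1.1 kcal/mol in free energy (low modes after Grimme, 1 M): the two have changed places. How often do pairs of this kind show the same order of zero-point steps? As in 66 of 100 pairs of this kind, the reaction whose molecule ends as more has the lower zero-point step.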